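Question: what does the step `C#C[C:4](=[O:7])[NH:1][CH3:9]>>[H]/[N:1]=[C:4](\C#C)[O:7][CH3:9]` do to its bonds, and what barrier does it carry?

The groups at the reacting atoms can be read off the left-hand structure: the carbonyl carbon C4 carries an ethynyl group and is joined to O7 by a double bond and to N1 by a single bond, and N1 carries one hydrogen and the methyl carbon C9. The steps classed with this one are steps that start from one molecule, taken from two public data sets and computed anew; they share one pattern of bonds with it: a carbon-oxygen bond forms, a carbon-nitrogen bond breaks, a carbon-nitrogen single bond becomes a double bond and a carbon-oxygen double bond becomes a single bond. Membership goes by the changing bonds and by which of them share an atom, not by what else the molecule bears; the largest member has 10 non-hydrogen atoms.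

The reactant is a secondary amide, the methyl amide of propiolic acid, and the carbon-carbon triple bond of its ethynyl group stands directly next to the carbonyl carbon. The methyl group changes its partner within the molecule: C9-N1 breaks and C9-O7 forms, so C9 leaves the nitrogen for the carbonyl oxygen. N1-C4 rises to a double bond, and C4-O7 drops to a single bond. At the saddle point C9, N1, C4 and O7 form a ring of four atoms. No atom is gained or lost, so the product is an isomer of the reactant. It is a methyl imidate: O7 now bears the methyl group, and N1, doubly bonded to C4, bears its hydrogen.

The two barriers told here count from the minimum at the reactant end of the path; in this class one molecule passes through the saddle point; all at B3LYP-D3(BJ)/def2-SVP, geometries and harmonic frequencies too, as an ideal gas at 298.15 K and 1 atm. From electronic to Gibbs free energy a barrier adds three changes: zero-point energy, thermal enthalpy, and entropy times minus the temperature. In free energy the barrier of this step reads 72.9 kcal/mol, in electronic energy 75.0 kcal/mol: they differ by the correction, -2.1 kcal/mol. Counted over 111 of the class's steps, the correction has a median of -2.3 kcal/mol; the middle four fifths reach from -3.1 kcal/mol to -1.1 kcal/mol; the step told here lies inside that range. To estimate a further step of this class, take 2.3 kcal/mol off its electronic barrier and expect to be within 1.2 kcal/mol, as for at least four in five counted steps. Tried on this step: 75.0 kcal/mol with 2.3 kcal/mol taken off comes to 72.7 kcal/mol; the calculation gives 72.9 kcal/mol: 0.2 kcal/mol off, inside the margin.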